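`CC(=O)O/[CH:8]=[CH:9]/[CH:6]=[CH2:1].C[C:2](c1ccccc1)=[S:7]`

We start with the ring of six atoms in which the bonds change: going round, C1, C6, C9, C8, S7 and C2, as they stand in the drawn reaction `CC(=O)O/[CH:8]=[CH:9]/[CH:6]=[CH2:1].C[C:2](c1ccccc1)=[S:7]>>CC(=O)O[C@H:8]1[CH:9]=[CH:6][CH2:1][C@:2](C)(c2ccccc2)[S:7]1`. The step drawn here, read from left to right, is a hetero-Diels-Alder reaction of a diene with a thiocarbonyl compound. Partner A is `[CH2:1]=[CH:6]/[CH:9]=[CH:8]/OC(C)=O`, which bears C1, C6, C8 and C9, and partner B is `C[C:2](=[S:7])c1ccccc1`, which bears C2 and S7.

Let us go round the ring with the drawing in front of us. C1 is the methylene end of partner A, and C8, at its other end, carries the acetate group through oxygen. C2 in partner B carries a methyl group and a phenyl ring, and it is double-bonded to S7. Two bonds form, C1-C2 and C8-S7, so a ring closes. C1-C6 drops to a single bond, C9-C8 drops to a single bond, and C2-S7 drops to a single bond. C6-C9 rises to a double bond. In the product, S7 links C8 and C2, and the acetate group still stands on C8.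

That leaves us with plenty to ask. How long are C1-C2 and C8-S7 at the transition state? Which partner gives electrons, and what does it cost to bend each of them into shape? How high is the climb, and where does the step end?

Take the lengths. The optimised exo transition state has lengths of 2.27 Å for C1-C2 and 2.41 Å for C8-S7 at the transition state. For comparison we put up C1-C2 measuring 1.54 Å at the product end of the path and C8-S7 measuring 1.82 Å.

The charges are IAO charges and the bond orders are of Wiberg's kind, in the IAO basis, at B3LYP-D3(BJ)/def2-SVP. Has one of the two new bonds run ahead of the other? On the board we write C1-C2 with a bond order of 0.35 at the transition state and C8-S7 with a bond order of 0.39. C1-C2 stands at 36% of its change in bond order, and C8-S7 stands at 38% of its change in bond order. C8-S7 and C1-C2 are about equally far along at the transition state, and along the path C8-S7 and C1-C2 change together. Where on the path does this point lie? The path has a single stage, and this is an early transition state.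

Now the electrons. Partner A has given up 0.14 e of charge at the transition state, and partner B has taken up 0.14 e of charge at the transition state. Inside partner B, we set a charge of -0.02 e on C2 at the reactant end of the path beside a charge of -0.07 e on C2 at the transition state. For the sulfur atom we write a charge of -0.12 e on S7 at the reactant end of the path beside a charge of -0.09 e on S7 at the transition state.

Next we turn to the cost of bending the partners. The level is B3LYP-D3(BJ)/def2-TZVP//B3LYP-D3(BJ)/def2-SVP in the gas phase, the energies are given in free energy (harmonic, 1 M) and a barrier is counted from the separated molecules, unless something else is named. The electronic distortion energy of partner A at B3LYP-D3(BJ)/def2-SVP in the gas phase, 17.9 kcal/mol, is larger than that of partner B, 8.6 kcal/mol. The 17.9 kcal/mol of electronic energy to distort partner A, the 8.6 kcal/mol of electronic energy to distort partner B and the electronic interaction energy of -20.2 kcal/mol between them add up to the barrier of 6.3 kcal/mol in electronic energy above the separated molecules at B3LYP-D3(BJ)/def2-SVP in the gas phase.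

And the full climb? The calculation arrives at a barrier that comes to 23.9 kcal/mol above the separated molecules, in free energy (harmonic, 1 M) at B3LYP-D3(BJ)/def2-TZVP//B3LYP-D3(BJ)/def2-SVP in the gas phase. Where does the step end? The path closes with a -9.3 kcal/mol reaction energy between the separate, relaxed molecules of the two sides, in free energy (harmonic, 1 M) at B3LYP-D3(BJ)/def2-TZVP//B3LYP-D3(BJ)/def2-SVP in the gas phase. For steps of this kind the more reliable ωB97M-V/def2-TZVP puts the reaction energy about 9 kcal/mol lower than B3LYP-D3(BJ)/def2-TZVP does, which would make it about -18 kcal/mol in free energy for this step.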